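In the step `CC(C)[N+:6]([B-:5](Cl)(Cl)[CH2:4][CH:2]=[CH2:9])=[CH2:1]>>CC(C)[N:6]([B:5](Cl)Cl)[CH2:1][CH2:9][CH:2]=[CH2:4]`, which bonds are new on the product side, which are gone, and between which labelled atoms?

The ring of atoms in which the bonds change runs through C1, N6, B5, C4, C2 and C9, and it closes between C9 and C1. As drawn, from left to right, this step is a transfer of the allyl group from boron to the imine carbon within the adduct of an allylborane with an imine, over a ring of six, giving an aminoborane.

The left side is one molecule, `[CH2:9]=[CH:2][CH2:4][B-:5](Cl)(Cl)[N+:6](=[CH2:1])C(C)C`. Boron atom B5 carries a formal negative charge and binds the allyl group through the methylene carbon C4. Within that group, C2 is the central carbon and C9 the terminal methylene carbon. Nitrogen atom N6 carries a formal positive charge and is double-bonded to the methylene carbon C1. Two chlorine atoms sit on B5, and an isopropyl group sits on N6.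

The right side is also one molecule, `[CH2:4]=[CH:2][CH2:9][CH2:1][N:6]([B:5](Cl)Cl)C(C)C`, and it is drawn with no formal charges. The new bond is C9-C1, between the terminal carbon of the allyl group and the former imine carbon. C4-B5 breaks, which detaches the allyl group from boron at its other end. N6-C1 drops to a single bond, and C9-C2 drops to a single bond. C2-C4 rises to a double bond, which stands at the end of an unbranched chain of four carbons, C1, C9, C2 and C4, attached to N6 through C1.

For both reaction energies the reactant side's energy is taken off the product side's: a difference between the reactant and the product, each at its lowest located minimum; the class is one in which one molecule becomes another; energies, geometries and harmonic frequencies alike come from B3LYP-D3(BJ)/def2-SVP, gas phase; for the free energies every species is an ideal gas at 1 atm and 298.15 K; the entropy term is minus the temperature times the change of entropy, product side less reactant side, a plus sign for entropy lost. This step's reaction energy is -18.6 kcal/mol in electronic energy and -17.4 kcal/mol in free energy: a correction of +1.2 kcal/mol. The correction splits into +1.5 kcal/mol from zero-point energy and thermal enthalpy and -0.3 kcal/mol from the entropy term. Class aside, over 17,607 computed steps in which one molecule becomes another, none larger than 26 non-hydrogen atoms, +0.1 kcal/mol is the median correction, and from -1.6 kcal/mol to +3.1 kcal/mol lie four in five; without a class to go by, the rule by the count of molecules gives the estimate: the electronic reaction energy itself, with a margin of 3.0 kcal/mol. Within the class, over 192 counted steps, the correction has its median at +1.5 kcal/mol; +0.5 kcal/mol to +2.6 kcal/mol holds four of five; the step told here stands inside that range. On a further step of the class the estimate of the reaction energy in free energy is its electronic reaction energy plus 1.5 kcal/mol, with a margin of 1.1 kcal/mol (how far that range reaches from its median: at least four in five of the counted steps stay within that margin); what the margin covers is the correction's spread, not the error of a reaction energy; a class whose margin is over half of its median (1.1 kcal/mol on 1.5 kcal/mol) settles the correction's sign in four cases of five and leaves its size between +0.5 kcal/mol and +2.6 kcal/mol: the sign carries over, the amount does not. Here the rule by the count of molecules leaves -18.6 kcal/mol as it stands, and the calculation gives -17.4 kcal/mol: a gap of 1.2 kcal/mol, inside that rule's margin of 3.0 kcal/mol. The class's rule on this step: -18.6 kcal/mol plus 1.5 kcal/mol gives -17.1 kcal/mol, which lies 0.3 kcal/mol from the computed -17.4 kcal/mol, inside the class's margin of 1.1 kcal/mol; on this step the class's rule is the closer of the two.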